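How high is the barrier of the step below, and which number does the word "barrier" stand for? In `COC(=O)[c:9]1c(=O)o[cH:1][cH:7][cH:2]1`, C9 carries the ester group and stands next to the ring carbonyl carbon, while C1 carries a hydrogen and is bonded to the ring oxygen. In `C[C:8](C)=[CH2:5]`, C8 carries two methyl groups and C5 is a methylene end. The reaction as drawn is `COC(=O)[c:9]1c(=O)o[cH:1][cH:7][cH:2]1.C[C:8](C)=[CH2:5]>>COC(=O)[C@@:9]12C(=O)O[C@@H:1]([CH:7]=[CH:2]1)[C:8](C)(C)[CH2:5]2`. The step drawn here, read from left to right, is a Diels-Alder reaction of a 2-pyrone with an alkene. Two new bonds form, C9-C5 and C1-C8. C2-C7 rises to a double bond, and C5-C8 drops to a single bond.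

From the structures one would expect a barrier somewhat above that of a simple diene with a simple alkene. The forecaster reasoned that the delocalization of the ring would have to be disrupted. It thought that the alkene would offer only weak donation from its methyl groups. The pair of methyl groups on C8 should add a further cost. Two new single bonds in place of two pi bonds should release energy. The forecaster judged that the bicyclic lactone, the lost ring delocalization and the new quaternary centres at C8 and C9 would trim that release considerably.

Now for the numbers: unless something else is named, an energy here is an electronic energy at ωB97M-V/def2-TZVP on geometries from B3LYP-D3(BJ)/def2-SVP in the gas phase, and a barrier is counted from the separated molecules. The calculation gives a 21.0 kcal/mol barrier in electronic energy above the separated molecules at ωB97M-V/def2-TZVP//B3LYP-D3(BJ)/def2-SVP in the gas phase. For this climb, the blind forecast of 27.0 kcal/mol for the barrier in electronic energy above the separated molecules at ωB97M-V/def2-TZVP//B3LYP-D3(BJ)/def2-SVP in the gas phase lies 6.0 kcal/mol over the calculated value.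

Zero-point energy comes next, and the saddle point then stands at a 22.6 kcal/mol barrier in electronic energy with zero-point energy above the separated molecules at ωB97M-V/def2-TZVP//B3LYP-D3(BJ)/def2-SVP in the gas phase. Going from electronic energy to electronic energy with zero-point energy at B3LYP-D3(BJ)/def2-SVP in the gas phase raises the barrier, counted from the separated molecules, by 1.6 kcal/mol. Enthalpy brings a 21.8 kcal/mol barrier in enthalpy above the separated molecules at ωB97M-V/def2-TZVP//B3LYP-D3(BJ)/def2-SVP in the gas phase. Going from electronic energy to enthalpy at B3LYP-D3(BJ)/def2-SVP in the gas phase moves the barrier, counted from the separated molecules, by 0.8 kcal/mol, which counts as about the same.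

The quantity that enters a rate constant is the height of the saddle point with all thermal motion at a chosen temperature and standard state counted in.

Free energy brings a 36.3 kcal/mol barrier in free energy (harmonic, 1 atm) above the separated molecules at ωB97M-V/def2-TZVP//B3LYP-D3(BJ)/def2-SVP in the gas phase. Going from electronic energy to free energy (harmonic, 1 atm) at B3LYP-D3(BJ)/def2-SVP in the gas phase raises the barrier, counted from the separated molecules, by 15.3 kcal/mol. The treatment of the low modes yields a 36.4 kcal/mol barrier in free energy (low modes after Grimme, 1 atm) above the separated molecules at ωB97M-V/def2-TZVP//B3LYP-D3(BJ)/def2-SVP in the gas phase. The change of standard state brings a 34.4 kcal/mol barrier in free energy (harmonic, 1 M) above the separated molecules at ωB97M-V/def2-TZVP//B3LYP-D3(BJ)/def2-SVP in the gas phase. Both choices at once yield a 34.5 kcal/mol barrier in free energy (low modes after Grimme, 1 M) above the separated molecules at ωB97M-V/def2-TZVP//B3LYP-D3(BJ)/def2-SVP in the gas phase.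

The step leads on to `COC(=O)[C@]12C=C[C@H](OC1=O)C(C)(C)C2`. The path has a reaction energy in electronic energy between the minima at the two ends of the path at ωB97M-V/def2-TZVP//B3LYP-D3(BJ)/def2-SVP in the gas phase that comes to -25.2 kcal/mol. The geometry method yields a reaction energy in electronic energy between the minima at the two ends of the path at B3LYP-D3(BJ)/def2-SVP in the gas phase that comes to -17.2 kcal/mol. The step shows a reaction energy in electronic energy between the separate, relaxed molecules of the two sides at ωB97M-V/def2-TZVP//B3LYP-D3(BJ)/def2-SVP in the gas phase that comes to -30.5 kcal/mol. The blind forecast of -19.0 kcal/mol for the reaction energy in electronic energy between the separate, relaxed molecules of the two sides at ωB97M-V/def2-TZVP//B3LYP-D3(BJ)/def2-SVP in the gas phase lies 11.5 kcal/mol over the calculated value.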